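I start with what is drawn. The reactant is `CC(=O)C(C)(N)CC(C)C`, with labels `CC(N)(C[CH:3](C)C)[C:9](=O)[CH3:6]`. C3 is a tertiary carbon. It carries two methyl groups, the hydrogen H3 and a methylene group. That methylene leads to a quaternary carbon bearing a methyl group and an amino group. The same quaternary carbon holds the carbonyl carbon C9. C9 has its oxygen and the methyl carbon C6. That is the whole neighbourhood of the reacting atoms.

Now the bookkeeping. C3-H3 breaks. C6-C9 breaks. C6-H3 forms, and that gives methane, `[CH4:6]`. C3-C9 forms, and that closes the ketone `C[C:3]1(C)CC(C)(N)[C:9]1=O`. I count the ring in that product as drawn: C3, the methylene carbon, the quaternary carbon, C9. Four members. The reacting atoms C3, H3, C6 and C9 make a ring of four at the transition state as well.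

What would one expect with no numbers at hand? The forecaster reasoned that two strong bonds have to go with nothing polar to help. It thought that neither the amino group nor the ketone could relay the hydrogen. It reasoned that an exchange through so tight a cyclic array would be very costly. The small ring in the product should push the cost up further, in the forecaster's view. On the sequence, the forecaster argued that hydrogen is the light and mobile partner. It reasoned that C3-H3 would have to stretch before C6 could accept H3, so C3-H3 was expected to change before C6-H3. The forecaster assumed that the product side lies above the reactant, so the transition state should sit late. The forecaster pictured a quick hydrogen motion decoupled from a slower carbon exchange, so the path should show two stages.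

Now I walk the path. I fix my conventions before any number: what follows is electronic energy at B3LYP-D3(BJ)/def2-SVP in the gas phase wherever nothing else is named, with each barrier counted from the minimum at the reactant end of the path. Also, bond orders are Wiberg bond orders in the IAO basis and charges are IAO charges.

I go to the middle of the stretch and look at all four reacting bonds at once. There, at 50% of the stretch of the path in which the bonds change the electronic energy at B3LYP-D3(BJ)/def2-SVP in the gas phase is 95.4 kcal/mol above the minimum at the reactant end of the path, with C6-H3 at 1.50 Å (bond order 0.24), C3-C9 at 2.00 Å (0.37), C3-H3 at 1.53 Å (0.23), C6-C9 at 2.00 Å (0.43). I commit to that as my view of the four-atom ring near the top.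

Where is the top itself? The transition state comes at 51% of the stretch of the path in which the bonds change. On the position: the blind forecast that the transition state would be late does not hold: judged by how far the bond changes have come, the transition state is central.

How high is it? For the climb the calculation finds a barrier of 95.6 kcal/mol in electronic energy above the minimum at the reactant end of the path at B3LYP-D3(BJ)/def2-SVP in the gas phase. A second computed value for this climb is a barrier of 99.3 kcal/mol in electronic energy above the minimum at the reactant end of the path at ωB97M-V/def2-TZVP//B3LYP-D3(BJ)/def2-SVP in the gas phase. As for the height, the blind forecast of 82.0 kcal/mol for the barrier in electronic energy above the minimum at the reactant end of the path at B3LYP-D3(BJ)/def2-SVP in the gas phase was 13.6 kcal/mol too low.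

Next I move toward the product end. I want to see what is left of the two old bonds and where methane and the ring stand. In the calculation, at 76% of the stretch of the path in which the bonds change the electronic energy at B3LYP-D3(BJ)/def2-SVP in the gas phase is 66.3 kcal/mol above the minimum at the reactant end of the path, with C6-H3 at 1.07 Å (bond order 0.81), C3-C9 at 1.84 Å (0.72), C3-H3 at 1.99 Å (0.01), C6-C9 at 2.25 Å (0.10).

Do the bonds go one after the other? C3-H3 is half changed at 43% of the stretch of the path in which the bonds change, and C6-H3 is half changed at 57% of that stretch. The sequence of these two: the blind forecast that C3-H3 would change before C6-H3 along the path has the numbers leaning for it: they put C3-H3 ahead, though not by enough on every measure for a firm call.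

One question remains, the shape of the path. The forecast that the path would run in two stages does not hold: the path runs in one stage.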